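The forecaster had the structures, the bonds that change, the level of theory and the medium in front of it; no computed energy, length or charge reached it. The reaction as drawn is `FC(F)[CH2:1][OH:3].CC(C)C/[CH:2]=[N:5]/C>>FC(F)[CH:1]=[O:3].CC(C)C[CH2:2][NH:5]C`. As drawn, from left to right, this step is an uncatalysed transfer of two hydrogens from an alcohol to an imine. Partner A is `[OH:3][CH2:1]C(F)F`, which bears C1, O3, H3 and H1, and partner B is `C/[N:5]=[CH:2]/CC(C)C`, which bears C2 and N5. In partner A, C1 bears the difluoromethyl group, O3 and H1, and O3 bears H3. In partner B, C2 carries a branched alkyl chain and is doubly bonded to N5, which carries a methyl group. Reading the two sides against each other, H1-C2 and H3-N5 form, H1-C1 and O3-H3 break, C1-O3 rises to a double bond, and C2-N5 drops to a single bond.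

The forecaster expected the cost of this step to come from the carbon-hydrogen bond at C1, which should be a poor hydride donor with no metal or strong base at hand. The imine was expected to be only a modest hydride acceptor. The forecaster reasoned that the difluoromethyl group would pull electron density away from C1 and that H1 would be less hydridic. The alkyl groups on C2 and N5 were expected to weaken the imine a little further as an acceptor. The forecaster inferred a figure for the barrier from these effects. The forecaster reasoned that a sluggish hydride transfer would put the transition state near the middle of the path. The forecaster pictured H1 roughly equidistant from C1 and C2 and expected the bond to C1 to be slightly the shorter of the two. The forecaster concluded that the transition state would be central.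

Unless something else is named, barriers are counted from the separated molecules and given in electronic energy, in the gas phase, at ωB97M-V/def2-TZVP//B3LYP-D3(BJ)/def2-SVP. Between the two sides of the equation lies a 4.9 kcal/mol reaction energy between the separate, relaxed molecules of the two sides, in electronic energy at ωB97M-V/def2-TZVP//B3LYP-D3(BJ)/def2-SVP in the gas phase. How high is the climb to the saddle point? With the saddle point and the minima on both sides kept as optimised at B3LYP-D3(BJ)/def2-SVP, the barrier in electronic energy above the separated molecules in the gas phase comes to 18.9 kcal/mol at B3LYP-D3(BJ)/def2-SVP, 20.7 kcal/mol at B3LYP-D3(BJ)/6-31G(d), 30.0 kcal/mol at M06-2X/6-311+G(d,p), 23.1 kcal/mol at ωB97X-D/def2-SVP and 29.9 kcal/mol at ωB97M-V/def2-TZVP. The blind forecast of 40.0 kcal/mol for the barrier in electronic energy above the separated molecules at ωB97M-V/def2-TZVP//B3LYP-D3(BJ)/def2-SVP in the gas phase lies 10.1 kcal/mol over the calculated value. A continuum medium comes next. Going from the gas phase to the SMD (solvation model based on density) continuum model of acetonitrile at B3LYP-D3(BJ)/def2-SVP, in electronic energy, moves the barrier, counted from the separated molecules, by 0.0 kcal/mol: the two values count as about the same. Going from the gas phase to the SMD (solvation model based on density) continuum model of toluene at B3LYP-D3(BJ)/def2-SVP, in electronic energy, moves the barrier, counted from the separated molecules, by 0.1 kcal/mol: the two values count as about the same.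

The saddle point itself has a single imaginary frequency of 779i cm-1, and the path has a single stage. Within that motion, O3-H3 makes up 36% of the stretching of the four forming and breaking bonds in the imaginary mode, and H1-C2 makes up 35% of the stretching of the four forming and breaking bonds in the imaginary mode. The remaining shares belong to the other two bonds: H1-C1 makes up 22% of the stretching of the four forming and breaking bonds in the imaginary mode, and H3-N5 makes up 8% of the stretching of the four forming and breaking bonds in the imaginary mode.

Now the geometry around C1. Partner A starts with H1-C1 at 1.11 Å at the reactant end of the path, and the optimised saddle point has H1-C1 at 1.27 Å at the transition state. The forecast of 1.38 Å for H1-C1 is 0.11 Å longer than the calculated value. The amine carries H1-C2 at 1.12 Å at the product end of the path, and the saddle point has H1-C2 at 1.54 Å at the transition state. The forecast of 1.40 Å for H1-C2 is 0.14 Å shorter than the calculated value. The oxygen and nitrogen ends of the path come next. The alcohol has O3-H3 at 0.99 Å at the reactant end of the path, and the saddle point has O3-H3 at 1.49 Å at the transition state. At that same point the calculation has H3-N5 at 1.10 Å, and the amine ends with H3-N5 at 1.02 Å at the product end of the path.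

Charges are IAO charges and bond orders are Wiberg bond orders in the IAO basis, at B3LYP-D3(BJ)/def2-SVP. The bond order of H1-C1 at the transition state, 0.59, is larger than that of O3-H3, 0.21, and the bond order of H1-C2 at the transition state, 0.32, is smaller than that of H3-N5, 0.68. The two bonds between heavy atoms appear as C1-O3 with a bond order of 1.32 at the transition state and C2-N5 with a bond order of 1.40. Charge also crosses between the molecules: partner B has given up 0.10 e of charge at the transition state, and partner A has taken up 0.10 e of charge at the transition state.

How far has each bond come? H1-C1 has covered 37% of the way to its product bond order at the transition state, and H1-C2 has covered 34% of the way to its product bond order. On the other pair, O3-H3 has covered 73% of the way to its product bond order, and H3-N5 has covered 71% of the way to its product bond order. Along the path H1-C1 lags behind O3-H3, and along the path H1-C2 lags behind H3-N5. Over all four, the four forming and breaking bonds have made 54% of their change in bond order on average at the transition state. The blind forecast that the transition state would be central holds: this is a central transition state.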